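`C[C:2](=O)[OH:5].NCC(O)(O)[CH3:3]`

Four bonds are at stake, C3-C2, H3-O5, C3-H3 and C2-O5; here is the reaction as drawn: `C[C:2](=O)[OH:5].NCC(O)(O)[CH3:3]>>C[C:2](=O)[CH2:3]C(O)(O)CN.[OH2:5]`. A class here gathers steps in which the same bonds change; in this step a carbon-carbon bond forms, a hydrogen-oxygen bond forms, a carbon-hydrogen bond breaks and a carbon-oxygen bond breaks; its fellow members are steps that start from two molecules, from a public data set, recomputed here. In the steps of one class the same bonds change and the same ones share an atom; the members have at most 10 non-hydrogen atoms.

What are the two molecules you start from? One is acetic acid, `C[C:2](=O)[OH:5]`, and its carboxyl carbon is C2: that atom carries a methyl group, a carbonyl oxygen and the hydroxyl oxygen O5. The partner, `[CH3:3]C(O)(O)CN`, is an open chain of three carbons. Its middle carbon carries two hydroxyl groups, one end of the chain carries an amino group, and the other end is the methyl carbon C3, with H3 as one of its three hydrogens. Every species in the drawing is neutral, with no formal charge on any atom.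

Where does the acid react? At C2, where C2-O5 breaks. And where does the partner react? At its methyl end, where C3-H3 breaks. What becomes of the two atoms that have come away? H3 goes to O5: H3-O5 forms, and O5, which already bore one hydrogen, now bears two and leaves as water, `[OH2:5]`. The two carbons meet as well: C3-C2 forms, and that is the new carbon-carbon bond of `C[C:2](=O)[CH2:3]C(O)(O)CN`. C2 is now a ketone carbon, bearing its methyl group, its carbonyl oxygen and C3, while C3 is a methylene group between C2 and the diol carbon. What do the reacting atoms look like at the saddle point? C2, O5, H3 and C3 form a ring of four atoms there.

Geometries from B3LYP-D3(BJ)/def2-SVP; on them electronic energies in the gas phase, barriers from the separated molecules. The barrier of this step: 81.2 kcal/mol at B3LYP-D3(BJ)/def2-SVP; 87.3 kcal/mol at ωB97M-V/def2-TZVP; the move, +6.1 kcal/mol. That move has a median of +6.3 kcal/mol in its class (72 steps computed alike) and runs from +4.5 kcal/mol to +8.4 kcal/mol in eight of ten: this step lies inside that span. The barrier at B3LYP-D3(BJ)/def2-SVP with the class's median added came within 2.1 kcal/mol of the barrier at ωB97M-V/def2-TZVP in eight of ten or more of these steps: allow for as much on a next step of the class. 6.1 kcal/mol is this step's miss with nothing added, 0.2 kcal/mol its miss with the median added (81.2 kcal/mol gives 87.5 kcal/mol, against 87.3 kcal/mol at ωB97M-V/def2-TZVP); the second is within the allowance. This step is one of the 72 steps counted.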